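The groups on the reacting atoms can be read off `C1CC([CH2:3]/[CH:6]=[CH:1]\[CH:5]=[CH2:8])C1>>C1CC(/[CH:3]=[CH:6]\[CH:1]=[CH:5]/[CH3:8])C1`: a cyclobutyl group sits on C3, and a bare terminal methylene, C8, stands at the other end of the chain. The step drawn here, read from left to right, is a [1,5]-sigmatropic hydrogen shift.

The reactant is an open-chain conjugated diene with a saturated ring hanging from one end. The ring is a cyclobutane of four carbons, and it carries one side chain. That chain begins at C3, a methylene carbon joined to a ring carbon, to C6 and to two hydrogens, one of which is H3. C6 and C1 share a double bond drawn cis, and each bears one hydrogen. C1 is joined by a single bond to C5, and C5 bears one hydrogen and a double bond to C8. C8 bears two hydrogens and nothing else. The molecule holds only carbon and hydrogen and carries no formal charge.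

H3 moves from one end of the five-carbon stretch to the other: the H3-C3 bond breaks and the H3-C8 bond forms. In the same step, C6-C1 drops to a single bond and C5-C8 drops to a single bond, while C3-C6 rises to a double bond and C1-C5 rises to a double bond. The bonds of the ring stay as drawn. The product has a new methyl group, C8, on C5, and C3 now bears the ring, one hydrogen and the new double bond to C6, with both double bonds drawn cis.

Electronic energies in the gas phase, barriers from the reactant at its lowest located minimum; both levels on geometries from B3LYP-D3(BJ)/def2-SVP. Between B3LYP/def2-SVP and B3LYP-D3(BJ)/def2-SVP this step's barrier moves by -1.9 kcal/mol: from 38.4 kcal/mol to 36.5 kcal/mol. That move has a median of -1.2 kcal/mol in its class (502 steps computed alike) and runs from -2.9 kcal/mol to +0.6 kcal/mol in eight of ten: this step lies inside that span. A next step of this class computed alike: its barrier at B3LYP/def2-SVP plus the class's median, give or take 1.8 kcal/mol, is what to expect at B3LYP-D3(BJ)/def2-SVP: it held in eight of ten or more of these steps. For this step the sum is 37.2 kcal/mol and the barrier at B3LYP-D3(BJ)/def2-SVP 36.5 kcal/mol: 0.7 kcal/mol apart, within the allowance.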